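Which bonds have to be made and broken in `CC(=O)N[C@:9](C)([CH2:5][CH:2]=[CH2:6])[CH:1]=[CH2:4]>>CC(=O)N/[C:9](C)=[CH:1]/[CH2:4][CH2:6][CH:2]=[CH2:5]`? C6-C4 is the bond to be made, and C5-C9 is the one to be broken. As drawn, from left to right, this step is a Cope rearrangement.

What is the reactant? It is an open chain with no ring anywhere, built around one quaternary stereocentre, C9. What does C9 carry? It carries four groups: a methyl group, the nitrogen of an acetamide group, a vinyl group made of C1 and C4, and an allyl group made of C5, C2 and C6. The two double bonds you need to find are C1-C4 and C6-C2, and the atoms C4, C1, C9, C5, C2 and C6 run in that sequence from one to the other. What sits at the reacting ends? C4 and C6 are both methylene ends, each bearing two hydrogens. C5 is a methylene group as well, lying between C9 and C2, while C1 and C2 each bear one hydrogen.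

Now, what changes? C6-C4 forms between the two methylene ends, and C5-C9 breaks at the quaternary centre. In the same step, C2-C5 rises to a double bond, C9-C1 rises to a double bond, C6-C2 drops to a single bond, and C1-C4 drops to a single bond. At the saddle point the six reacting atoms form a ring, and its shape is a boat.

And what is new in the product? It is an open chain with a vinyl end made of C2 and C5. C9 is no longer a stereocentre: it bears the methyl group and the nitrogen, and as drawn, that nitrogen and C4 stand on opposite sides of the new double bond to C1.

Barriers from the reactant at its lowest located minimum, in electronic energy, in the gas phase, on geometries optimised at B3LYP-D3(BJ)/def2-SVP. 38.9 kcal/mol at B3LYP/def2-SVP, 37.3 kcal/mol at B3LYP-D3(BJ)/def2-SVP: this step's barrier moves by -1.6 kcal/mol between the two. Its class, 506 steps computed alike, has a median of -2.6 kcal/mol for that change, with eight of ten from -5.0 kcal/mol to -1.6 kcal/mol: this step lies at the upper edge of that span. The barrier at B3LYP/def2-SVP with the class's median added came within 2.4 kcal/mol of the barrier at B3LYP-D3(BJ)/def2-SVP in eight of ten or more of these steps: allow for as much on a next step of the class. For this step the sum is 36.3 kcal/mol and the barrier at B3LYP-D3(BJ)/def2-SVP 37.3 kcal/mol: 1.0 kcal/mol apart, within the allowance. This step's barrier is better taken from ωB97M-V/def2-TZVP, which on the same geometries gives 47.2 kcal/mol.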